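Start with what sits on the reacting atoms, reading it straight off the drawing: `FC(F)(F)c1ccc([N:1]=[N+:2]=[N-:6])cc1.OC[C:3]#[CH:5]>>OC[c:3]1[n:1](-c2ccc(C(F)(F)F)cc2)[n:2][n:6][cH:5]1`. As drawn, from left to right, this step is a 1,3-dipolar cycloaddition of an azide to an alkyne.

What is the azide here? It is a chain of three nitrogens, N1, N2 and N6, and N1 is the one that bears a benzene ring. Where does the trifluoromethyl group stand? On that ring, para to N1, so it is attached to none of the reacting atoms. N2 carries the formal positive charge. N6, at the open end of the chain, carries the formal negative charge and has no substituent.

Now the other molecule, propargyl alcohol. Its triple bond joins C3 and C5. C3 bears a methylene carbon, and C5 bears one hydrogen, at the terminal end of the alkyne. The hydroxyl group stands on that methylene carbon, one atom removed from C3, and none of its bonds changes. You therefore have one substituted end and one open end on each partner.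

Which atoms pair up? As drawn, the two substituted ends meet, N1 with C3, and the two open ends meet, N6 with C5. Two new bonds appear, N1-C3 and N6-C5, and no bond in this step breaks. What of N2-N6 and C3-C5? Each stays between the same two atoms, now as a bond of the new ring. The product is a triazole, a five-membered ring of three nitrogens and two carbons, in which N1 bears the trifluoromethyl-substituted benzene ring, C3 the hydroxymethyl group and C5 its hydrogen.

Barriers from the separated molecules, in electronic energy, in the gas phase, on geometries optimised at B3LYP-D3(BJ)/def2-SVP. This step's barrier is 9.8 kcal/mol at B3LYP-D3(BJ)/def2-SVP and 17.6 kcal/mol at ωB97M-V/def2-TZVP: it moves by +7.8 kcal/mol. Eight of ten of the 125 steps of its class computed alike show a move between +5.1 kcal/mol and +6.7 kcal/mol, with a median of +5.8 kcal/mol: this step lies over the upper end of that span. A next step of this class computed alike: its barrier at B3LYP-D3(BJ)/def2-SVP plus the class's median, give or take 0.9 kcal/mol, is what to expect at ωB97M-V/def2-TZVP: it held in eight of ten or more of these steps. Held against this step: the sum, 15.6 kcal/mol, lies 2.0 kcal/mol from the barrier at ωB97M-V/def2-TZVP, 17.6 kcal/mol: outside the allowance.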